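The phenoxy member: `c1ccc(O[C:2](/[CH:5]=[CH:4]\[CH:6]=[CH2:9])=[CH2:7])cc1>>c1ccc(O[C:2]2=[CH:5][CH:4]=[CH:6][CH2:9][CH2:7]2)cc1`

The 4-hydroxyphenyl member: `Oc1ccc([C:2](/[CH:5]=[CH:4]\[CH:6]=[CH2:9])=[CH2:7])cc1>>Oc1ccc([C:2]2=[CH:5][CH:4]=[CH:6][CH2:9][CH2:7]2)cc1`

The two reactions drawn here belong to one class: read from left to right, each is a 6 pi electrocyclic ring closure.

The same in both: an open chain of six carbons running C7, C2, C5, C4, C6, C9, with double bonds at C2-C7, C4-C5 and C9-C6 and single links between them. C7 and C9 are the methylene ends of that chain. One bond forms, C9-C7, and it closes the ring. No bond breaks outright; the double bonds shift instead. C2-C7 drops to a single bond, C4-C5 drops to a single bond, and C9-C6 drops to a single bond. C5-C2 rises to a double bond, and C6-C4 rises to a double bond.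

The one thing changed is the group on C2. In the phenoxy member, C2 carries an oxygen, and that oxygen carries a plain benzene ring. In the 4-hydroxyphenyl member, C2 is bonded straight to a carbon of a benzene ring, with a hydroxyl group at the opposite ring position. So the group stands on a carbon of the reacting chain, next to C7, one end of the new bond.

Each product is a six-membered carbon ring with two double bonds, one of them carrying the group.

Which barrier is the lower is said only for gaps over 1.0 kcal/mol; the two barriers have the same kind of zero: the reactant at its lowest located minimum; electronic energy and the level B3LYP-D3(BJ)/def2-SVP apply to every barrier here; one set of geometries, from the gas phase, serves both media.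

The phenoxy member comes to a barrier of 26.9 kcal/mol in the gas phase, the 4-hydroxyphenyl member to one of 23.9 kcal/mol; between the two lies a gap of 3.0 kcal/mol, the 4-hydroxyphenyl member being the lower.

In a conductor-like polarizable continuum model of toluene one finds a barrier of 26.8 kcal/mol for the phenoxy member and of 23.8 kcal/mol for the 4-hydroxyphenyl member; the 4-hydroxyphenyl member's is the lower by 3.0 kcal/mol.

Between the gas phase and the conductor-like model of toluene the two barriers move by -0.1 kcal/mol (the phenoxy member) and -0.1 kcal/mol (the 4-hydroxyphenyl member): taken as the 4-hydroxyphenyl member's barrier less the phenoxy member's, the gap is -3.0 kcal/mol before the change and after, the same to the tenth.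

With 108 pairs of 88 reactions of this class counted, the sizes of the moves have these medians: 0.1 kcal/mol for a barrier, 0.1 kcal/mol for a gap; for eight of ten gaps the move is 0.3 kcal/mol or less; among the 74 pairs with a called gap in the gas phase the order is the same in the conductor-like model of toluene for 70, the other way round for none and too close to call for 4; this pair is one of those counted.

For a further pair of this class, the gap in the conductor-like model of toluene is usually found within 0.3 kcal/mol of the gap in the gas phase; a barrier by itself moves by 0.1 kcal/mol in the median, no further than a gap (0.1 kcal/mol); how true the continuum model is lies outside these numbers.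

Here the gap moves by 0.0 kcal/mol, which is within the allowance of 0.3 kcal/mol; the 4-hydroxyphenyl member has the lower barrier in the gas phase and in the conductor-like model of toluene alike: the order holds.

How often such an estimate holds was counted on some computed cases of the class; for further cases it may hold less often.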